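What barrier and what lengths at the saddle point belong to this step between the substrate and the pyridone: `[C@:6]([NH2+:4]C(C)(c1n(c2c(cc(C(F)(F)F)cc2)n1)Cc1ccc(cc1)Cl)C)(Oc1ccccc1)([O-:5])OC(C)(C)C.c1cc[c:11]([nH:1]c1)=[O:7]>>FC(c1ccc2c(nc(n2Cc2ccc(Cl)cc2)C([NH:4][C@@:6](Oc2ccccc2)(OC(C)(C)C)[OH:5])(C)C)c1)(F)F.c1cc[n:1][c:11]([OH:7])c1`? The forecaster could see these structures and the bonds that change, and it could see no number of the calculation. In the reactants, C6 carries O5 with a formal negative charge and N4 with a formal positive charge, and it also carries a tert-butoxy oxygen and a phenoxy oxygen. In the pyridone, N1 bears H1 and C11 bears O7 as a carbonyl oxygen. In the products, the former H1 sits on O5, the former H4 sits on O7, and both molecules are neutral. O5-H1 and H4-O7 form; N4-H4 and N1-H1 break. The drawing shows a proton relay by way of 2-pyridone that turns a zwitterionic tetrahedral adduct into the neutral form.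

The forecaster reasoned that charge separated across a single carbon would be very costly. It thought that O5 would be an extremely strong base. It expected the ammonium at N4 to be unusually acidic. The forecaster concluded that the step would be strongly downhill. It pictured both contacts between the two molecules as short in the reactants. It expected little heavy-atom reorganisation for the relay. It guessed the barrier from that argument. The forecaster argued that O5 would pull H1 first. It reasoned that growing anion character on O7 would then pull H4. It expected H4 to be only partly transferred at the saddle point. The forecaster inferred that a step running downhill would have an early structure. N4-H4 should be stretched only modestly beyond its value in the reactants. H4-O7 should be clearly longer than a covalent bond.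

The source of structures and energies is a neural network potential named OrbMol v2. Gas-phase free energy (1 atm, 298 K, low modes after Grimme) is meant, counted from the path's first minimum, where nothing else is named; at the reactant end the molecules form one complex.

For the proton H4, the calculation shows an N4-H4 distance of 1.05 Å at the path's reactant end and an N4-H4 distance of 1.20 Å at the saddle. The guess of 1.15 Å for N4-H4 turned out 0.05 Å too short. On the oxygen side of the same proton, the optimised saddle point shows H4-O7 at 1.31 Å in the transition state. The forecast of 1.45 Å for H4-O7 turned out 0.14 Å too long.

The proton H1 comes next, with N1-H1 of length 1.05 Å at the reactant end of the path and an N1-H1 distance of 1.29 Å in the transition structure. N1-H1 at the saddle, 1.29 Å, is longer than N4-H4, 1.20 Å. On the two oxygens, H4-O7 at the transition state, 1.31 Å, is longer than O5-H1, 1.20 Å.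

The bond orders are of Wiberg's kind, by GFN2-xTB. Around H1 the transition state has an O5-H1 bond order of 0.45 at the saddle point and an N1-H1 bond order of 0.42. Around H4 it has an H4-O7 bond order of 0.34 and an N4-H4 bond order of 0.54. Among the heavy-atom bonds stand a C6-O5 bond order of 1.13 and an O7-C11 bond order of 1.33.

Now the energies. The step as drawn has a -3.8 kcal/mol reaction energy, between the two end minima, the products lying together as one complex. For the height of the saddle point the calculation gives a barrier of 2.1 kcal/mol, and the blind guess of 3.0 kcal/mol for the barrier ended up 0.9 kcal/mol too high. The path was followed from one initial conformer. The potential was fitted to ωB97M-V/def2-TZVPD. To agree with DFT on steps of this kind, the energy of the saddle point was lowered by three tenths of a kcal/mol.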